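`CCC(=O)[C:8]1=[CH:7][O:9][C:5]1(C)C>>CCC(=O)[C:8]([CH:7]=[O:9])=[C:5](C)C`

`C[C:5]1(C)[O:9][CH:7]=[C:8]1c1ccc(F)cc1>>C[C:5](C)=[C:8](c1ccc(F)cc1)[CH:7]=[O:9]`

As drawn, from left to right, either reaction is a four-electron ring opening of a 2H-oxete.

The single change between the two structures is the group on C8: the propanoyl member carries a propanoyl group there, attached through its carbonyl carbon, and the 4-fluorophenyl member carries a 4-fluorophenyl group, attached through a ring carbon with fluorine at the opposite position of that benzene ring. Each reactant is a four-membered ring of three carbons and one oxygen, with one carbon-carbon double bond in the ring. C5 bears two methyl groups and is bonded to O9 and C8, while C7 bears one hydrogen and is bonded to O9 and doubly to C8. In both members, O9-C5 breaks and the ring opens. C7-C8 drops to a single bond, O9-C7 rises to a double bond, and C8-C5 rises to a double bond. The varied group therefore stands on an atom that stays bonded to both ring neighbours, with the order of each of those bonds changing, and that atom is directly bonded to C5, one end of the breaking bond. Each product is an open-chain aldehyde with C7 as its carbonyl carbon, and its carbon-carbon double bond joins C8, which bears the varied group, to C5, which bears the two methyl groups.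

Both members' barriers are counted from the reactant at its lowest located minimum; one set of geometries, from B3LYP-D3(BJ)/def2-SVP, serves both levels; every barrier below is an electronic energy in the gas phase; no lower barrier is named where the two lie within 1.0 kcal/mol. The propanoyl member's barrier stands at 19.7 kcal/mol and the 4-fluorophenyl member's at 24.6 kcal/mol at B3LYP-D3(BJ)/def2-SVP: the propanoyl member has the lower barrier, by 4.9 kcal/mol. At ωB97M-V/def2-TZVP the barrier is 23.5 kcal/mol for the propanoyl member and 28.4 kcal/mol for the 4-fluorophenyl member: the propanoyl member has the lower barrier, by 4.9 kcal/mol. From B3LYP-D3(BJ)/def2-SVP to ωB97M-V/def2-TZVP the propanoyl member's barrier moves by +3.8 kcal/mol and the 4-fluorophenyl member's by +3.8 kcal/mol: taken as the 4-fluorophenyl member's barrier less the propanoyl member's, the gap is +4.9 kcal/mol before the change and after, the same to the tenth. For the 368 pairs counted in this class, which 264 reactions make up, barriers move by 3.5 kcal/mol in the median, gaps by 0.3 kcal/mol, each taken without its sign; in eight of ten pairs the gap moves by 1.5 kcal/mol at most; among the 296 pairs with a called gap at B3LYP-D3(BJ)/def2-SVP the order is the same at ωB97M-V/def2-TZVP for 279, the other way round for none and too close to call for 17; this pair is among those counted. If a further pair of this class is in question, carry the gap over from B3LYP-D3(BJ)/def2-SVP to ωB97M-V/def2-TZVP unchanged and allow 1.5 kcal/mol, which covers eight cases of ten; against a gap's 0.3 kcal/mol, a barrier's own median move is 3.5 kcal/mol: twice as much or more; none of these numbers says how accurate either level is. This pair's own move of the gap, 0.0 kcal/mol, lies within the 1.5 kcal/mol that covers eight cases of ten; the pair's order holds: the propanoyl member has the lower barrier at B3LYP-D3(BJ)/def2-SVP and at ωB97M-V/def2-TZVP.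

How often such an estimate holds was counted on some computed cases of the class; for further cases it may hold less often.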